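`c1cc([C:6](c2ccncc2)=[CH:1][CH2:7][N:5]=[N+:9]=[N-:8])ccn1`

One bond has to be made, N8-C6, and one has to be broken, N5-C7: `c1cc([C:6](c2ccncc2)=[CH:1][CH2:7][N:5]=[N+:9]=[N-:8])ccn1>>c1cc([C:6](c2ccncc2)([N:8]=[N+:9]=[N-:5])[CH:1]=[CH2:7])ccn1`.

The step drawn here, read from left to right, is a [3,3]-sigmatropic shift of an allylic azide (Winstein rearrangement).

The starting molecule is an allylic azide whose carbon chain runs C7, C1, C6. C7 is a methylene carbon, and it carries the azide through N5. The azide chain runs N5, N9, N8, with the formal positive charge on N9 and the formal negative charge on the end atom N8. C1 bears one hydrogen and is double-bonded to C6. C6 bears no hydrogen: its other two bonds go to two pyridine rings, each joined through the ring carbon opposite its nitrogen. Reactant and product are isomers, so every atom of the azide and of the carbon chain is still present on the right-hand side. The new carbon-nitrogen bond, N8-C6, closes at the diaryl end of the chain, and N5-C7 is lost at the methylene end. C1-C6 drops to a single bond and C7-C1 rises to a double bond. In the product, C6 is a quaternary carbon bearing N8, C1 and both pyridine rings, C1 and C7 form a terminal vinyl group, and N5 is the end atom of the azide, with the formal negative charge.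

Measured from the reactant at its lowest located minimum, the two barriers share one level, B3LYP-D3(BJ)/def2-SVP in the gas phase, which also gave geometries and harmonic frequencies; in this class one molecule passes through the saddle point. Zero-point energy is what a molecule's vibrations keep at absolute zero; a barrier takes in its change from starting point to saddle point. This step's barrier: 26.6 kcal/mol in electronic energy, 24.9 kcal/mol with zero-point energy; the correction is -1.7 kcal/mol. Counted over 71 of the class's steps, the correction has a median of -1.4 kcal/mol; the middle four fifths reach from -1.6 kcal/mol to -1.1 kcal/mol; the step told here lies under that range. With only the electronic barrier of a further step in hand: take off 1.4 kcal/mol, keep 0.3 kcal/mol as margin; at least four of five counted steps lay inside. Here: 25.2 kcal/mol with the median correction, 24.9 kcal/mol by the calculation: 0.3 kcal/mol apart, inside the margin; the margin is the longer of that range's two sides from the median, so a step beyond the end nearer the median can still lie inside it.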